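In `[CH2:8]=[CH2:7].O=[CH2:1]>>O=[CH:1][CH2:7][CH3:8]`, C7-C1 has to form, C8-H1 has to form and C1-H1 has to break. A carbon-carbon bond forms, a carbon-hydrogen bond forms, a carbon-hydrogen bond breaks and a carbon-carbon double bond becomes a single bond: this step and the other members of its class, steps that start from two molecules, taken from a public data set and computed anew, share this pattern of bonds. The class takes in which changing bonds share an atom and leaves out all else in a structure; in size the members go up to 10 non-hydrogen atoms. One molecule is ethene, `[CH2:8]=[CH2:7]`: C7 and C8 are joined by a double bond, and each bears two hydrogens, with no other group on either carbon. The other is formaldehyde, `O=[CH2:1]`: C1 bears a double bond to oxygen, the hydrogen H1 and one further hydrogen that carries no label. Neither molecule has a ring, and that oxygen is the one atom in either that is neither carbon nor hydrogen. H1 ends up on C8, while C1 ends up on the other alkene carbon, C7. C7-C8 drops to a single bond. At the saddle point the reacting atoms C1, C7, C8 and H1 make a ring of four atoms. The product is propanal, `O=[CH:1][CH2:7][CH3:8]`, and what is new in it is a chain of three carbons: C1 now bears the oxygen, C7 and one hydrogen, C7 bears two hydrogens between C1 and C8, and C8 bears three hydrogens, one of them the former H1. Electronic energies in the gas phase, barriers from the separated molecules; both levels on geometries from B3LYP-D3(BJ)/def2-SVP. From B3LYP/def2-SVP to B3LYP-D3(BJ)/def2-SVP this step's barrier goes from 47.4 kcal/mol to 44.7 kcal/mol: by -2.7 kcal/mol. The 86 steps of its class computed alike show -5.7 kcal/mol in the median for that change, eight of ten between -7.4 kcal/mol and -4.2 kcal/mol: this step lies over the upper end of that span. For a next step computed alike expect the barrier at B3LYP-D3(BJ)/def2-SVP within 1.7 kcal/mol of its barrier at B3LYP/def2-SVP plus the class's median: in the class itself that held for eight of ten or more of the steps. Taken as it is, this step's barrier at B3LYP/def2-SVP misses the one at B3LYP-D3(BJ)/def2-SVP by 2.7 kcal/mol; adding the median gives 41.7 kcal/mol and leaves 3.0 kcal/mol: outside the allowance; for this one step adding the median widens the miss. The 86 steps counted include this step.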